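`CC[S@@H+:9][Si-:1](c1cccnc1)c1cccnc1`

Silicon Si1 carries two pyridine rings and a formal negative charge. Its neighbour, sulfur S9, carries an ethyl group, the hydrogen H9 and a formal positive charge. The reaction as drawn is `CC[S@@H+:9][Si-:1](c1cccnc1)c1cccnc1>>CC[S:9][SiH:1](c1cccnc1)c1cccnc1`. On the right, the former H9 stands on Si1, the atoms Si1 and S9 are still bonded to each other, and both formal charges are gone. Si1-H9 forms and S9-H9 breaks. The bonds to the rings and to the ethyl group stay as drawn. As drawn, from left to right, this step is a shift of a hydrogen from sulfur to silicon in the Lewis adduct of a silylene with a single thiol molecule, the second half of the insertion into the S-H bond, computed in the gas phase.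

What stands between these two structures? How high is the saddle point on the way from left to right? Does its height change when the same geometries are taken to other levels of theory? And what happens to it when a solvent enters the calculation?

Unless something else is named, an energy here is an electronic energy at ωB97M-V/def2-TZVP on geometries from B3LYP-D3(BJ)/def2-SVP in the gas phase and a barrier is counted from the reactant at its lowest located minimum. For this step the calculation finds a barrier of 17.2 kcal/mol above the reactant at its lowest located minimum, in electronic energy at ωB97M-V/def2-TZVP//B3LYP-D3(BJ)/def2-SVP in the gas phase. That figure is one of several quoted for a single saddle point. With the saddle point and the minima on both sides kept as optimised at B3LYP-D3(BJ)/def2-SVP, the barrier in electronic energy above the reactant at its lowest located minimum in the gas phase comes to 14.9 kcal/mol at B3LYP-D3(BJ)/def2-SVP, 15.9 kcal/mol at ωB97X-D/6-311+G(d,p), 15.4 kcal/mol at ωB97X-D/def2-SVP, 15.4 kcal/mol at ωB97X-D/def2-TZVP and 17.2 kcal/mol at ωB97M-V/def2-TZVP. Set against the geometry's own level, going from B3LYP-D3(BJ)/def2-SVP to ωB97X-D/def2-SVP//B3LYP-D3(BJ)/def2-SVP, in electronic energy in the gas phase, moves the barrier, counted from the reactant at its lowest located minimum, by 0.5 kcal/mol: the two values count as about the same. With a change of basis set in the single-point calculation, going from B3LYP-D3(BJ)/def2-SVP to ωB97X-D/def2-TZVP//B3LYP-D3(BJ)/def2-SVP, in electronic energy in the gas phase, moves the barrier, counted from the reactant at its lowest located minimum, by 0.5 kcal/mol: the two values count as about the same.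

Two solvents come last. For acetonitrile, going from the gas phase to a conductor-like polarizable continuum model of acetonitrile at B3LYP-D3(BJ)/def2-SVP, in electronic energy, raises the barrier, counted from the reactant at its lowest located minimum, by 3.7 kcal/mol. With the second model of that solvent, going from the gas phase to the SMD (solvation model based on density) continuum model of acetonitrile at B3LYP-D3(BJ)/def2-SVP, in electronic energy, raises the barrier, counted from the reactant at its lowest located minimum, by 3.1 kcal/mol. For toluene, going from the gas phase to a conductor-like polarizable continuum model of toluene at B3LYP-D3(BJ)/def2-SVP, in electronic energy, raises the barrier, counted from the reactant at its lowest located minimum, by 2.0 kcal/mol. With the second model of toluene, going from the gas phase to the SMD (solvation model based on density) continuum model of toluene at B3LYP-D3(BJ)/def2-SVP, in electronic energy, raises the barrier, counted from the reactant at its lowest located minimum, by 1.2 kcal/mol.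

Beyond the saddle point lies the neutral product, in which Si1 is bonded to S9, H9 and both pyridine rings. The step has a -46.0 kcal/mol reaction energy between the minima at the two ends of the path, in electronic energy at B3LYP-D3(BJ)/def2-SVP in the gas phase. It shows a -48.7 kcal/mol reaction energy between the minima at the two ends of the path, in electronic energy at ωB97M-V/def2-TZVP//B3LYP-D3(BJ)/def2-SVP in the gas phase.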